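Notes to self on the ring closure of `C/[N:8]=[N:6]/[C:9](N)=[C:3]=O` to `C[N:8]1[C:3](=O)[C:9](N)=[N:6]1`.

Start with what sits where. N8 carries a methyl group and is double-bonded to N6. N6 is attached to C9, and C9 bears an amino group. C9 is also double-bonded to C3, the ketene carbon, which carries the oxygen. The chain N8, N6, C9, C3 is four atoms long, so joining its two ends gives a four-membered ring. The bond N8-C3 forms. Within the chain, C9-C3 drops to a single bond, C9-N6 rises to a double bond, and N6-N8 drops to a single bond. The carbon-oxygen double bond is drawn double on both sides. At the transition state the reacting atoms form a ring of four atoms.

What would one expect from the drawing alone? The forecaster pictured the lone pair on N8 adding to C3 while the double bonds shift, and it reasoned that this motion would need no twisting of the chain. That should keep the climb down. Against this, the forecaster argued that the amino group on C9 would push electron density into the ketene and so make C3 a poorer target. The forecaster judged N8 to be a weak attacker as well. The forecaster thought that the closed ring would offer little driving force, and it reasoned that this would put the transition state in the middle of the path. It expected a single event, with a smooth descent from the saddle to the product.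

Now along the path. Conventions, so I do not mix things up later: the level is B3LYP-D3(BJ)/def2-SVP in the gas phase and the energies are given in electronic energy, unless something else is named; a barrier is counted from the minimum at the reactant end of the path; bond orders are Wiberg bond orders in the IAO basis.

The thing to watch throughout is the gap between the two chain ends. Near the reactant end, 2% into the stretch of the path in which the bonds change, the electronic energy at B3LYP-D3(BJ)/def2-SVP in the gas phase stands at 3.5 kcal/mol above the minimum at the reactant end of the path; N8-C3 is 2.36 Å long (bond order 0.13).

Where does the top of the path lie? In the calculation, the transition state comes at 50% of the stretch of the path in which the bonds change. The climb comes out as a barrier in electronic energy above the minimum at the reactant end of the path at B3LYP-D3(BJ)/def2-SVP in the gas phase that comes to 9.5 kcal/mol. A single point on the same geometry yields a barrier in electronic energy above the minimum at the reactant end of the path at ωB97M-V/def2-TZVP//B3LYP-D3(BJ)/def2-SVP in the gas phase that comes to 12.4 kcal/mol. On the height, the blind forecast of 21.0 kcal/mol for the barrier in electronic energy above the minimum at the reactant end of the path at B3LYP-D3(BJ)/def2-SVP in the gas phase came out 11.5 kcal/mol too high.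

The blind forecast that the transition state would be central does not hold: judged by how far the bond changes have come, the transition state is early.

Next, look at the same gap on the product side of the saddle. There, 74% into the stretch of the path in which the bonds change, the electronic energy at B3LYP-D3(BJ)/def2-SVP in the gas phase stands at 5.0 kcal/mol above the minimum at the reactant end of the path; N8-C3 is 1.69 Å long (bond order 0.73).

How far along is the new bond at its midpoint of change? Going by its bond order, N8-C3 is half changed at 62% of the stretch of the path in which the bonds change.

As to the course of the whole path, the blind forecast that the path would run in one stage holds: along the path the bonds change in one stage.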